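Question: which bonds have to be made and broken in `CO[C+]([CH:8]=[CH2:3])[C:1](C)=[CH2:7]>>COC1=[C:1](C)[CH2:7][CH2:3][CH+:8]1`, and what does the barrier of this step come to?

The step drawn here, read from left to right, is a 4 pi electrocyclic ring closure of a pentadienyl cation.

One bond has to be made, C3-C7. The two bonds that have to give way stay in place as single bonds: C3-C8 drops to a single bond, and C1-C7 drops to a single bond. The reactant `[CH2:3]=[CH:8][C+](OC)[C:1](=[CH2:7])C` is an open-chain cation, with its formal positive charge drawn on an unlabelled carbon at the centre of a five-carbon chain. That central carbon carries a methoxy group through its oxygen, and two arms. One arm is a vinyl group: C8 is joined to the central carbon and doubly bonded to the terminal methylene carbon C3. The other arm is an isopropenyl group: C1 is joined to the central carbon, bears a methyl group and is doubly bonded to the terminal methylene carbon C7. The two atoms that meet, C3 and C7, each bear two hydrogens and no other substituent. C8 bears one hydrogen and C1 bears none. The methyl group and the methoxy group both stand away from the two chain ends. The product `COC1=[C:1](C)[CH2:7][CH2:3][CH+:8]1` is a five-membered carbocycle. Its new bond C3-C7 links two methylene groups, the formal positive charge is now drawn on C8, which keeps its one hydrogen, and the double bond of the ring runs from C1, with its methyl group, to the carbon bearing the methoxy group.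

Geometries from B3LYP-D3(BJ)/def2-SVP; on them electronic energies in the gas phase, barriers from the reactant at its lowest located minimum. -0.6 kcal/mol: by so much this step's barrier moves from M06-2X/def2-TZVP, 15.8 kcal/mol, to ωB97M-V/def2-TZVP, 15.2 kcal/mol. The 188 steps of its class computed alike show -1.2 kcal/mol in the median for that change, eight of ten between -1.7 kcal/mol and -0.8 kcal/mol: this step lies over the upper end of that span. What to allow for on a next step of this class computed alike: 0.5 kcal/mol around the barrier at M06-2X/def2-TZVP with the class's median added, as in eight of ten or more of these steps. For this step the sum is 14.6 kcal/mol and the barrier at ωB97M-V/def2-TZVP 15.2 kcal/mol: 0.6 kcal/mol apart, outside the allowance; with nothing added the two barriers lie 0.6 kcal/mol apart; this step is itself among the 188 steps counted.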